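In `C[C:8](C)=[C:2]=O.C[C:3]#[CH:4]>>C[C:8]1(C)[C:2](=O)[CH:4]=[C:3]1C`, two methyl groups sit on C8, one methyl group sits on C3, C4 carries one hydrogen and C2 carries the oxygen. As drawn, from left to right, this step is a [2+2] cycloaddition of a ketene with an alkyne to a cyclobutenone. The left side holds two molecules. The ketene `C[C:8](C)=[C:2]=O` has a double bond between C8 and C2 and a second double bond from C2 to oxygen. The alkyne `[CH:4]#[C:3]C` has a triple bond between C3 and C4, with C4 as its terminal carbon. The right side holds one molecule, the cyclobutenone `C[C:3]1=[CH:4][C:2](=O)[C:8]1(C)C`, whose ring has four atoms. The ring runs C8, C2, C4, C3. Two bonds are new: C8-C3 forms, joining the carbon with two methyl groups to the carbon with one, and C2-C4 forms, joining the carbonyl carbon to the carbon that bears hydrogen. No bond is gone: C8-C2 drops to a single bond, and C4-C3 drops to a double bond. Reaction energies are differences between the separate, relaxed molecules of the two sides; all energies are electronic energies in the gas phase; the geometries come from B3LYP-D3(BJ)/def2-SVP and stay the same at both levels. From B3LYP/def2-SVP to B3LYP-D3(BJ)/def2-SVP this step's reaction energy goes from -40.5 kcal/mol to -46.4 kcal/mol; that is a shift of -5.9 kcal/mol. In this class, with 76 steps counted, the median shift is -5.5 kcal/mol and eight of ten fall between -7.5 kcal/mol and -4.1 kcal/mol; this step, one of those counted, lies inside that span. For a further step of this class, take 5.5 kcal/mol off its reaction energy at B3LYP/def2-SVP to estimate the one at B3LYP-D3(BJ)/def2-SVP, give or take 2.0 kcal/mol, that span's farthest reach from its median; such a margin covers the move from one level to the other and says nothing of the error left at the second. For this step the rule yields -40.5 kcal/mol less 5.5 kcal/mol, that is -46.0 kcal/mol; the calculation at B3LYP-D3(BJ)/def2-SVP has -46.4 kcal/mol, a gap of 0.4 kcal/mol, inside the margin.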